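The question: for the step `CCC(=O)[N-:3][N+:9](C)=[CH2:8].c1cc([C:1]#[CH:6])co1>>CCC(=O)[N:3]1[N:9](C)[CH2:8][C:1](c2ccoc2)=[CH:6]1`, how high is the barrier, how long are the two forming bonds at the transition state, and where on the path does that transition state lie?

The forecaster saw the structures, the bonds that change, the level and the medium, and it saw no number of the calculation. The step drawn here, read from left to right, is a 1,3-dipolar cycloaddition of an azomethine imine to an alkyne. Partner A is `[CH2:8]=[N+:9](C)[N-:3]C(=O)CC`, which bears N3, C8 and N9, and partner B is `[CH:6]#[C:1]c1ccoc1`, which bears C1 and C6. In partner A, N3 carries a propanoyl group and the formal negative charge, N9 carries a methyl group and the formal positive charge, and C8 is a methylene end doubly bonded to N9. In partner B, C1 carries a furan ring, C6 is the terminal carbon with its hydrogen, and C1-C6 is a triple bond. Two bonds form, C8-C1 and N3-C6. C8-N9 drops to a single bond, and C1-C6 becomes a double bond. The product holds a five-membered ring.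

The forecaster reasoned that the acyl group on N3 would draw electron density out of partner A. It reasoned that the empty orbital of partner A would be largest at C8 and that its filled orbital would be concentrated at N3. The forecaster reasoned that the furan ring would raise the filled orbital of partner B and put its larger coefficient at C6. From this the forecaster expected the main early interaction to join N3 and C6. The forecaster expected N3-C6 to be the shorter forming bond at the transition state. The forecaster reasoned that C8-C1 would be the longer one because C1 carries the furan ring. Both forming bonds were expected to stay beyond their final lengths. The forecaster judged that the transition state would be central on the path. The forecaster reasoned that the furan ring would make the alkyne a reasonable partner for partner A. It expected the carbon bearing that ring to add some cost to the barrier. The forecaster guessed one figure for that barrier above the complex of the two partners and one length for each forming bond.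

Now the answer, starting with the shape of the path. The path runs in one stage. The height of the climb comes next. Unless something else is named, an energy here is an electronic energy at ωB97M-V/def2-TZVP on geometries from B3LYP-D3(BJ)/def2-SVP in the gas phase and a barrier is counted from the complex of the two partners. In the calculation, one set of structures, the saddle point and the minima on both sides as optimised at B3LYP-D3(BJ)/def2-SVP, gives a barrier in electronic energy above the complex of the two partners in the gas phase of 11.3 kcal/mol at B3LYP-D3(BJ)/def2-SVP, 11.2 kcal/mol at B3LYP-D3(BJ)/6-31G(d), 14.9 kcal/mol at M06-2X/6-311+G(d,p), 15.3 kcal/mol at ωB97X-D/6-311+G(d,p) and 14.7 kcal/mol at ωB97M-V/def2-TZVP. The blind forecast of 16.0 kcal/mol for the barrier in electronic energy above the complex of the two partners at ωB97M-V/def2-TZVP//B3LYP-D3(BJ)/def2-SVP in the gas phase was 1.3 kcal/mol too high, which counts as a hit. The step as a whole comes with a reaction energy of -59.3 kcal/mol in electronic energy between the minima at the two ends of the path at ωB97M-V/def2-TZVP//B3LYP-D3(BJ)/def2-SVP in the gas phase.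

What does the climb consist of? At the saddle point, the electronic distortion energy of partner A at B3LYP-D3(BJ)/def2-SVP in the gas phase, 12.9 kcal/mol, is larger than that of partner B, 9.3 kcal/mol. The two distorted partners meet with an electronic interaction energy of -12.6 kcal/mol between the two distorted partners at the transition state at B3LYP-D3(BJ)/def2-SVP in the gas phase. For the frontier orbitals of the separate partners, the gap from the HOMO of partner A to the LUMO of partner B at B3LYP-D3(BJ)/def2-SVP, 5.5 eV, is larger than the gap from the HOMO of partner B to the LUMO of partner A at B3LYP-D3(BJ)/def2-SVP, 4.7 eV. Bond orders are Wiberg bond orders in the IAO basis and charges are IAO charges, at B3LYP-D3(BJ)/def2-SVP. Between the partners at the saddle point, partner A has given up 0.07 e of charge at the transition state, and partner B has taken up 0.07 e of charge at the transition state.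

Next come the two forming bonds. The optimised saddle point has a C8-C1 distance of 2.33 Å at the transition state. The forecast of 2.30 Å for C8-C1 was 0.03 Å too short, which counts as a hit. The second forming bond appears in the same structure as an N3-C6 distance of 2.20 Å. The forecast of 2.15 Å for N3-C6 was 0.05 Å too short, which counts as a hit. The closed ring has a C8-C1 distance of 1.52 Å at the product end of the path and an N3-C6 distance of 1.40 Å.

Where on the path does the saddle point lie? Its forming bonds show C8-C1 with a bond order of 0.26 at the transition state and N3-C6 with a bond order of 0.29. Within the partners the computed structure has C8-N9 with a bond order of 1.46 and C1-C6 with a bond order of 2.48. On average the two forming bonds stand at 26% of their change in bond order, with a synchronicity of 1.00 at the transition state. N3-C6 and C8-C1 are about equally far along at the transition state. The blind forecast that the transition state would be central does not hold: the saddle point is early.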